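Start with the drawing, and look at which groups sit on the reacting atoms: `COC(=O)[C:5]1=[C:9](F)[N:1](C)[C:2](=[O:6])[C:8]1=[O:7]>>COC(=O)[C:5](/[C:9](F)=[N:1]/C)=[C:8]=[O:7].[C-:2]#[O+:6]`.

The step drawn here, read from left to right, is a loss of carbon monoxide from a pyrrole-2,3-dione to an imidoylketene.

What do you see on the left? You see a five-membered ring, with N1, C2, C8, C5 and C9 in that order round it. N1 carries a methyl group. C2 and C8 are neighbouring carbonyl carbons, C2 double-bonded to O6 and C8 double-bonded to O7. C5 carries the methyl ester group, C9 carries a fluorine atom, and a double bond joins C5 to C9.

Which bonds have to go? You need two: N1-C2 breaks and C2-C8 breaks. C2 and O6 leave as a small molecule of their own, drawn with a triple bond, a formal negative charge on C2 and a formal positive charge on O6. And what becomes of the atoms left behind? The ring is open, and you now read an open chain. N1-C9 rises to a double bond, C5-C9 drops to a single bond, and C8-C5 rises to a double bond. C8 now stands between C5 and O7 with a double bond to each.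

The geometries are those optimised in the gas phase, and a solvent model enters by single-point energies on them; each barrier stands above the reactant at its lowest located minimum; one level serves throughout, B3LYP-D3(BJ)/def2-SVP, and the energies are electronic.

This step's barrier stands at 38.6 kcal/mol in the gas phase and at 44.4 kcal/mol in a conductor-like polarizable continuum model of acetonitrile: the change of medium shifts the barrier by +5.8 kcal/mol.

With 245 steps of this class counted, the median of the shifts is +5.1 kcal/mol, and +4.0 kcal/mol to +6.0 kcal/mol is the span of eight in ten; this step, itself counted, lies within that span.

Turning to a further step of this class, the barrier in the gas phase plus 5.1 kcal/mol serves as the estimate of the one in the conductor-like model of acetonitrile, the margin being 1.1 kcal/mol, the span's greatest distance from the median; the margin speaks of the shift alone and leaves open whether the continuum model is right.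

Carried out on this step, the rule gives 38.6 kcal/mol plus 5.1 kcal/mol, that is 43.7 kcal/mol, and the calculation in the conductor-like model of acetonitrile has 44.4 kcal/mol, and that leaves 0.7 kcal/mol, inside the margin; had nothing been added, 5.8 kcal/mol would lie between the two.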